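The ring of atoms in which the bonds change can be read off the reaction as drawn, `CC(C)[C:1]#[N+:6][O-:8].CCN(C)[C:3]#[N:9]>>CCN(C)[c:3]1[o:8][n:6][c:1](C(C)C)[n:9]1`. At the saddle point the reacting atoms form a ring of five atoms: C1, N6 and O8 from one molecule, C3 and N9 from the other. The step drawn here, read from left to right, is a 1,3-dipolar cycloaddition of a nitrile oxide to a cyano group.

What do the structures say about the members of that ring? In the nitrile oxide C1 carries the isopropyl group and is triply bonded to N6, which bears a positive formal charge and is joined to O8, which bears a negative one. In the other molecule C3 carries the nitrogen with the ethyl and methyl groups and is triply bonded to N9. Two bonds form: C1-N9 and O8-C3. In the product the five atoms stand in one ring, with the isopropyl group still on C1 and the amino nitrogen still on C3.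

Which calculation stands behind the numbers? The saddle point and the minima on both sides were optimised at B3LYP-D3(BJ)/def2-SVP, and every further level here is a single point on those geometries. The level is B3LYP-D3(BJ)/def2-SVP in the gas phase, the energies are given in electronic energy and a barrier is counted from the separated molecules, unless something else is named. Two questions are open: what does each single point do to the barrier, and how high is the barrier at each level?

Take a change of basis set alone. With B3LYP-D3(BJ)/def2-SVP as the reference, B3LYP-D3(BJ)/6-31G(d)//B3LYP-D3(BJ)/def2-SVP moves the barrier, counted from the separated molecules, by no more than 0.4 kcal/mol, in electronic energy in the gas phase: the two values count as about the same.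

What of another functional with another basis set? With B3LYP-D3(BJ)/def2-SVP as the reference, PBE0-D3(BJ)/def2-TZVP//B3LYP-D3(BJ)/def2-SVP gives a barrier, counted from the separated molecules, that is 3.1 kcal/mol higher, in electronic energy in the gas phase.

Next stands a pair of levels that share a functional and differ in basis set. With B3LYP-D3(BJ)/def2-SVP as the reference, M06-2X/6-31G(d)//B3LYP-D3(BJ)/def2-SVP gives a barrier, counted from the separated molecules, that is 3.6 kcal/mol higher, in electronic energy in the gas phase. For the other member of the pair, with B3LYP-D3(BJ)/def2-SVP as the reference, M06-2X/6-311+G(d,p)//B3LYP-D3(BJ)/def2-SVP gives a barrier, counted from the separated molecules, that is 5.1 kcal/mol higher, in electronic energy in the gas phase.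

One level remains, and it has the basis set of the pair's last member. With B3LYP-D3(BJ)/def2-SVP as the reference, ωB97X-D/6-311+G(d,p)//B3LYP-D3(BJ)/def2-SVP gives a barrier, counted from the separated molecules, that is 5.5 kcal/mol higher, in electronic energy in the gas phase.

With the shifts told, how high is the barrier at each level? The reference itself is a barrier that comes to 6.7 kcal/mol in electronic energy above the separated molecules at B3LYP-D3(BJ)/def2-SVP in the gas phase. In the same order, the single points open with a barrier that comes to 6.3 kcal/mol in electronic energy above the separated molecules at B3LYP-D3(BJ)/6-31G(d)//B3LYP-D3(BJ)/def2-SVP in the gas phase. Then comes a barrier that comes to 9.8 kcal/mol in electronic energy above the separated molecules at PBE0-D3(BJ)/def2-TZVP//B3LYP-D3(BJ)/def2-SVP in the gas phase. The pair begins with a barrier that comes to 10.3 kcal/mol in electronic energy above the separated molecules at M06-2X/6-31G(d)//B3LYP-D3(BJ)/def2-SVP in the gas phase. Its other member shows a barrier that comes to 11.8 kcal/mol in electronic energy above the separated molecules at M06-2X/6-311+G(d,p)//B3LYP-D3(BJ)/def2-SVP in the gas phase. Closing the line stands a barrier that comes to 12.2 kcal/mol in electronic energy above the separated molecules at ωB97X-D/6-311+G(d,p)//B3LYP-D3(BJ)/def2-SVP in the gas phase.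

One question is left: what energy separates the two sides of the drawn reaction? The reference here is a -65.9 kcal/mol reaction energy in electronic energy between the separate, relaxed molecules of the two sides at B3LYP-D3(BJ)/def2-SVP in the gas phase. The order of the single points stays as before, and the line opens with a -67.3 kcal/mol reaction energy in electronic energy between the separate, relaxed molecules of the two sides at B3LYP-D3(BJ)/6-31G(d)//B3LYP-D3(BJ)/def2-SVP in the gas phase. Then comes a -69.0 kcal/mol reaction energy in electronic energy between the separate, relaxed molecules of the two sides at PBE0-D3(BJ)/def2-TZVP//B3LYP-D3(BJ)/def2-SVP in the gas phase. The pair begins with a -72.5 kcal/mol reaction energy in electronic energy between the separate, relaxed molecules of the two sides at M06-2X/6-31G(d)//B3LYP-D3(BJ)/def2-SVP in the gas phase. Its other member shows a -66.1 kcal/mol reaction energy in electronic energy between the separate, relaxed molecules of the two sides at M06-2X/6-311+G(d,p)//B3LYP-D3(BJ)/def2-SVP in the gas phase. The line ends with a -66.0 kcal/mol reaction energy in electronic energy between the separate, relaxed molecules of the two sides at ωB97X-D/6-311+G(d,p)//B3LYP-D3(BJ)/def2-SVP in the gas phase.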